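`[CH:5]#[CH:9].C1CCC([S:2][OH:3])C1`

C5-H3 and C9-S2 have to form and O3-H3 has to break in `[CH:5]#[CH:9].C1CCC([S:2][OH:3])C1>>C1CCC([S@@:2]([CH:9]=[CH2:5])=[O:3])C1`. Read off the drawing, H3 leaves O3 and ends on C5, while S2 takes C9 as a new neighbour. C5-C9 is drawn triple on the left and double on the right, and S2-O3 goes from single to double. S2 carries a five-membered carbon ring on both sides of the arrow, and that ring stands unchanged as drawn. As drawn, from left to right, this step is a syn addition of a sulfenic acid to an alkyne over five centres, giving the vinyl sulfoxide.

A sceptic asks first where any energy of this step comes from. The saddle point and the minima on both sides were optimised at B3LYP-D3(BJ)/def2-SVP, in gas phase, and every other level here is a single point on those geometries. Here the level is B3LYP-D3(BJ)/def2-SVP in the gas phase, energies are told in electronic energy and a barrier is measured from the separated molecules, save where something else is named. Three questions stay open. How high is the saddle point above the separated molecules? How much of that number belongs to the level at which the energy is taken? Does the reaction energy differ from level to level as well?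

Before any barrier is quoted, the sceptic wants the shift on its own. What does taking the energy at M06-2X/def2-TZVP do to the barrier? Set against B3LYP-D3(BJ)/def2-SVP, M06-2X/def2-TZVP//B3LYP-D3(BJ)/def2-SVP raises the barrier, counted from the separated molecules, by 6.1 kcal/mol; both barriers are in electronic energy in the gas phase. The same has to be asked of ωB97X-D/6-311+G(d,p), the other level on hand. Set against B3LYP-D3(BJ)/def2-SVP, ωB97X-D/6-311+G(d,p)//B3LYP-D3(BJ)/def2-SVP raises the barrier, counted from the separated molecules, by 8.3 kcal/mol; both barriers are in electronic energy in the gas phase.

Only now can the barriers themselves be named, each with its level beside it, in the same order. With the saddle point and the minima on both sides kept as optimised at B3LYP-D3(BJ)/def2-SVP, the barrier in electronic energy above the separated molecules in the gas phase comes to 7.3 kcal/mol at B3LYP-D3(BJ)/def2-SVP, 13.4 kcal/mol at M06-2X/def2-TZVP and 15.6 kcal/mol at ωB97X-D/6-311+G(d,p).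

What remains to be checked is the energy of the whole step, from the two reactants to the vinyl sulfoxide `C=C[S@@](=O)C1CCCC1`. The calculation yields a -30.7 kcal/mol reaction energy at B3LYP-D3(BJ)/def2-SVP in the gas phase, in electronic energy, between the separate, relaxed molecules of the two sides. Next comes a -31.2 kcal/mol reaction energy at M06-2X/def2-TZVP//B3LYP-D3(BJ)/def2-SVP in the gas phase, in electronic energy, between the separate, relaxed molecules of the two sides. The third number is a -26.6 kcal/mol reaction energy at ωB97X-D/6-311+G(d,p)//B3LYP-D3(BJ)/def2-SVP in the gas phase, in electronic energy, between the separate, relaxed molecules of the two sides.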